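`C[C@@H:8]1[S:1][CH:7]=[C:3]1C(=O)C(F)(F)F>>C/[CH:8]=[C:3](\C(=O)C(F)(F)F)[CH:7]=[S:1]`

`COc1ccc([C:3]2=[CH:7][S:1][C@@H:8]2C)cc1>>COc1ccc(/[C:3]([CH:7]=[S:1])=[CH:8]\C)cc1`

The two reactions drawn here belong to one class: read from left to right, each is a four-electron ring opening of a 2H-thiete.

The trifluoroacetyl member and the 4-methoxyphenyl member share one ring skeleton: a four-membered ring that holds a sulfur atom and a carbon-carbon double bond. The ring atoms run S1, C7, C3, C8: S1 is bonded to C7 and C8, C7 is doubly bonded to C3, and C3 is singly bonded to C8. C8 is a stereocentre and carries a hydrogen and a methyl group; C7 carries a hydrogen. In both reactions S1-C8 breaks and the ring opens. No bond forms between atoms that were unbonded in the reactant. In the same step, C7-C3 drops to a single bond, S1-C7 rises to a double bond, and C3-C8 rises to a double bond. The one group that is changed sits on C3: a trifluoroacetyl group in the trifluoroacetyl member, a 4-methoxyphenyl group in the 4-methoxyphenyl member. C3 is a ring carbon with two bonds that change order, and it is directly bonded to C8, one end of the breaking bond. Each product is an open-chain thioaldehyde: C7 bears the carbon-sulfur double bond, and C3 links it to the alkene C3-C8, with the methyl group on C8.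

No structure is optimised anew in the solvent model: the geometries are the gas-phase ones; the barriers are given in electronic energy, all of them at B3LYP-D3(BJ)/def2-SVP; either member's barrier starts from the reactant at its lowest located minimum; no lower barrier is named where the two lie within 1.0 kcal/mol.

In the gas phase, the trifluoroacetyl member has a barrier of 20.3 kcal/mol and the 4-methoxyphenyl member one of 22.3 kcal/mol: the trifluoroacetyl member has the lower barrier, by 2.0 kcal/mol.

The trifluoroacetyl member's barrier stands at 20.0 kcal/mol and the 4-methoxyphenyl member's at 21.8 kcal/mol in a conductor-like polarizable continuum model of toluene: the two lie 1.8 kcal/mol apart, and the trifluoroacetyl member has the lower barrier.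

Going from the gas phase to the conductor-like model of toluene, the barrier of the trifluoroacetyl member moves by -0.3 kcal/mol, that of the 4-methoxyphenyl member by -0.5 kcal/mol; the gap between the two, counted as the 4-methoxyphenyl member's barrier less the trifluoroacetyl member's, changes from +2.0 kcal/mol to +1.8 kcal/mol, by 0.2 kcal/mol.

Across 114 counted pairs of 91 reactions in this class, a single barrier moves by a median of 0.6 kcal/mol, the gap of a pair by a median of 0.2 kcal/mol, signs left aside; eight of ten gaps stay within 0.5 kcal/mol; 72 of the pairs have a gap that is called in the gas phase: in the conductor-like model of toluene the order is kept in 69 of these, turned round in none and too close to call in 3; this pair is one of those counted.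

As for a further pair of this class, carry the gap over from the gas phase to the conductor-like model of toluene unchanged and allow 0.5 kcal/mol, which covers eight cases of ten; a barrier by itself moves by 0.6 kcal/mol in the median, at least twice as far as a gap (0.2 kcal/mol); these numbers leave aside how near the continuum model comes to the truth.

For this pair the gap's move is 0.2 kcal/mol: within the 0.5 kcal/mol that covers eight cases of ten; the trifluoroacetyl member has the lower barrier in the gas phase and in the conductor-like model of toluene alike: the order holds.

How often such an estimate holds was counted on some computed cases of the class; for further cases it may hold less often.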